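`C[C:2](=[CH2:7])[O:4][CH2:8][C:6]#[C:1]c1c(F)c(F)c(F)c(F)c1F`

The oxygen O4 links two carbon fragments. On one side it is bonded to C2, which carries a methyl group and a double bond to the terminal methylene C7. On the other side it is bonded to the methylene C8, and C8 is attached to C6, one end of a carbon-carbon triple bond. The other end of that triple bond, C1, carries a pentafluorophenyl ring. The step as drawn is `C[C:2](=[CH2:7])[O:4][CH2:8][C:6]#[C:1]c1c(F)c(F)c(F)c(F)c1F>>C[C:2]([CH2:7][C:1](c1c(F)c(F)c(F)c(F)c1F)=[C:6]=[CH2:8])=[O:4]`. The step drawn here, read from left to right, is a propargyl Claisen-type [3,3]-sigmatropic rearrangement to an allene.

Read from the drawing, the new bond C7-C1 forms and O4-C8 breaks. C2-O4 rises to a double bond, and C7-C2 drops to a single bond. C8-C6 rises to a double bond, and C6-C1 drops to a double bond. The reacting atoms form a ring of six atoms at the transition state.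

From these structures one would expect a barrier a little under that of a simple parent system. The forecaster reasoned that the pentafluorophenyl ring would make C1 a better acceptor for C7. It expected the methyl group on C2 to help the bond-forming side. The forecaster judged the carbon-oxygen bond at C8 to be ordinary, and it expected C7-C1 to change ahead of O4-C8. The transition state should be central, and the path should pass through a single stage with no intermediate.

For the path itself, unless something else is named, an energy here is an electronic energy at B3LYP-D3(BJ)/def2-SVP in the gas phase and a barrier is counted from the minimum at the reactant end of the path. The bond orders are of Wiberg's kind, in the IAO basis. The bonds to follow are C7-C1 and O4-C8. In the computed path, 4% into the stretch of the path in which the bonds change, the electronic energy at B3LYP-D3(BJ)/def2-SVP in the gas phase stands at 13.4 kcal/mol above the minimum at the reactant end of the path; C7-C1 is 2.60 Å long (bond order 0.05), O4-C8 is 1.46 Å long (0.89).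

Where does the transition state lie? The transition state lies at 41% of the stretch of the path in which the bonds change. The blind forecast that the transition state would be central holds: the two forming and breaking bonds have made 40% of their change in bond order at the transition state, on average: by that measure (under 40% early, over 60% late) it is central; where it lies on the way, in per cent of the stretch, is another measure.

Do C7-C1 and O4-C8 change together or one after the other? The blind forecast that C7-C1 would change before O4-C8 along the path has the numbers leaning against it: they put O4-C8 ahead, though not by enough on every measure for a firm call. C7-C1 reaches half of its change at 51% of the stretch of the path in which the bonds change, and O4-C8 reaches half of its change at 45% of that stretch.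

How high does the saddle point stand? The calculation gives a barrier that comes to 28.4 kcal/mol above the minimum at the reactant end of the path, in electronic energy at ωB97M-V/def2-TZVP//B3LYP-D3(BJ)/def2-SVP in the gas phase. The path's own energies give a barrier that comes to 24.6 kcal/mol above the minimum at the reactant end of the path, in electronic energy at B3LYP-D3(BJ)/def2-SVP in the gas phase. The blind forecast of 27.0 kcal/mol for the barrier in electronic energy above the minimum at the reactant end of the path at B3LYP-D3(BJ)/def2-SVP in the gas phase was 2.4 kcal/mol too high. As for the course of the path, the blind forecast that the path would run in one stage holds: the path has a single stage.

For the bonds at C1 and C8, 75% into the stretch of the path in which the bonds change, the electronic energy at B3LYP-D3(BJ)/def2-SVP in the gas phase stands at 7.8 kcal/mol above the minimum at the reactant end of the path; C7-C1 is 1.78 Å long (bond order 0.79), O4-C8 is 2.11 Å long (0.14). The path goes on beyond the point at 75% of that stretch: the energy there is still 32.0 kcal/mol above the minimum at the product end of the path. The step has a reaction energy that comes to -24.2 kcal/mol between the minima at the two ends of the path, in electronic energy at B3LYP-D3(BJ)/def2-SVP in the gas phase.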